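In `COC[N:8]=[N+:7]=[N-:4].c1coc([C:1]#[CH:3])n1>>COC[n:8]1[n:7][n:4][c:1](-c2ncco2)[cH:3]1` two bonds have to be made, N8-C3 and N4-C1. No bond is drawn as broken outright: N8 stays bonded to N7, N7 to N4, and C3 to C1. Those three links are drawn differently on the two sides, however. The azide `COC[N:8]=[N+:7]=[N-:4]` writes N8-N7 and N7-N4 as double bonds, the alkyne `[CH:3]#[C:1]c1ncco1` writes C3-C1 as a triple bond, and in the product `COC[n:8]1[cH:3][c:1](-c2ncco2)[n:4][n:7]1` all three lie inside a new ring. Reading that product atom by atom, the group stays on N8, C3 keeps its hydrogen, C1 keeps its oxazole ring, and N4 ends up bonded to N7 and C1. At the transition state of each member the reacting atoms form a ring of five atoms.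

What changes from member to member? Only the group on N8. The alkyne is the same throughout, and the azide partners beside the methoxymethyl one are `CC[N:8]=[N+:7]=[N-:4]` with an ethyl group, `CC(C)[N:8]=[N+:7]=[N-:4]` with an isopropyl group and `C=CC[N:8]=[N+:7]=[N-:4]` with an allyl group. The variation therefore stands directly on one of the reacting atoms. In all four azides the atom bonded to N8 is a carbon. The drawings divide the members by that carbon: in the methoxymethyl, ethyl and allyl members it is a methylene carbon, and in the isopropyl member it carries two methyl groups and one hydrogen. A second division comes from the next atom along the group: the methoxymethyl member has an oxygen there, the ethyl member a methyl carbon, and the allyl member a carbon of a carbon-carbon double bond.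

A drawing fixes which atoms meet. It is silent on the height of the barrier, on how evenly the two bonds form and on where the charge goes. So a careful reader has to ask two things. Does the change of group on N8 move the barrier at all, and by how much? And which other quantity, if any, changes from member to member alongside it?

Any energy needs its terms fixed in advance: barriers are counted from the separated molecules; unless something else is named they are given in electronic energy, in the gas phase, at ωB97M-V/def2-TZVP//B3LYP-D3(BJ)/def2-SVP.

How high, then, is the climb for each azide? The calculation sets the four side by side, in rising order of the barrier in electronic energy above the separated molecules at ωB97M-V/def2-TZVP//B3LYP-D3(BJ)/def2-SVP in the gas phase: the ethyl member, 18.2 kcal/mol, and the isopropyl member, 18.3 kcal/mol, and the methoxymethyl member, 18.3 kcal/mol, and the allyl member, 18.5 kcal/mol, about the same. How wide is the spread? The series spans a range of 0.3 kcal/mol between the lowest and the highest value of the barrier in electronic energy above the separated molecules at ωB97M-V/def2-TZVP//B3LYP-D3(BJ)/def2-SVP in the gas phase in the series.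

A barrier says nothing about the two ends of the reaction. What separates the reactants from the product in each member?

The calculation gives a reaction energy for the methoxymethyl member of -78.1 kcal/mol in electronic energy between the separate, relaxed molecules of the two sides at ωB97M-V/def2-TZVP//B3LYP-D3(BJ)/def2-SVP in the gas phase.

Beside it stands a reaction energy for the ethyl member of -79.4 kcal/mol in electronic energy between the separate, relaxed molecules of the two sides at ωB97M-V/def2-TZVP//B3LYP-D3(BJ)/def2-SVP in the gas phase.

Next comes a reaction energy for the isopropyl member of -79.0 kcal/mol in electronic energy between the separate, relaxed molecules of the two sides at ωB97M-V/def2-TZVP//B3LYP-D3(BJ)/def2-SVP in the gas phase.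

The remaining azide has a reaction energy for the allyl member of -78.9 kcal/mol in electronic energy between the separate, relaxed molecules of the two sides at ωB97M-V/def2-TZVP//B3LYP-D3(BJ)/def2-SVP in the gas phase.

Those are the end points of the path. What of the saddle point between them? Its bonds and charges need a definition of their own: by bond order is meant the Wiberg bond order in the IAO basis, by charge the IAO charge, at B3LYP-D3(BJ)/def2-SVP. Where on the path does the saddle point stand? The transition state is early in all four members.

One position on the path leaves open how evenly the two new bonds form. Which of N8-C3 and N4-C1 has come further in each member, and can a pair of distances be trusted to say? N8-C3 at the transition state of the methoxymethyl member, 2.12 Å, is shorter than N4-C1, 2.30 Å, and N8-C3 and N4-C1 are about equally far along at the transition state of the methoxymethyl member. Now to a second azide: N4-C1 at the transition state of the allyl member, 2.30 Å, is longer than N8-C3, 2.11 Å, and N8-C3 and N4-C1 are about equally far along at the transition state of the allyl member. For the two remaining azides the calculation brings distances: N4-C1 at the transition state of the ethyl member, 2.31 Å, is longer than N8-C3, 2.11 Å, and N4-C1 at the transition state of the isopropyl member, 2.31 Å, is longer than N8-C3, 2.11 Å.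

One question stays open, at the atom where the varied group is attached. What charge does N8 carry at the saddle point of each member? Across the series, in rising order of the charge on N8 at the transition state: the methoxymethyl member, -0.22 e; the allyl member, -0.19 e, and the ethyl member, -0.19 e, and the isopropyl member, -0.19 e, about the same.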